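`C/[CH:6]=[CH:7]/[CH2:8][O:2]/[CH:9]=[CH:4]\C1CC1>>C[C@H:6]([CH:7]=[CH2:8])[C@H:4](C1CC1)[CH:9]=[O:2]`

`C/[CH:6]=[CH:7]/[CH2:8][O:2]/[CH:9]=[CH:4]\Br>>C[C@H:6]([CH:7]=[CH2:8])[C@H:4](Br)[CH:9]=[O:2]`

Taken from left to right as drawn, the one reaction is a Claisen-type [3,3]-sigmatropic rearrangement of an allyl vinyl or allyl aryl ether, sulfide or amine and so is the other.

Common to the cyclopropyl member and the bromo member is the chain of atoms C4, C9, O2, C8, C7 and C6, with a methyl group on C6. On the left-hand side of each stands an ether: O2 joins the methylene carbon C8 to the vinyl carbon C9, C8 is bonded to C7, C7 carries a double bond to C6, and C9 carries a double bond to C4. On the right-hand side of each stands an aldehyde: C9 is the aldehyde carbon, C4 is bonded to it, and C6 bears a terminal vinyl group made up of C7 and C8. C4-C6 forms, and O2-C8 breaks. C9-O2 rises to a double bond, and C8-C7 rises to a double bond; C4-C9 drops to a single bond, and C7-C6 drops to a single bond. The one group that is changed stands on C4: the cyclopropyl member carries a cyclopropyl group there, the bromo member a bromo group. On both sides this group sits directly on an atom whose bonds change: on the left-hand side on a carbon of the C4-C9 double bond, on the right-hand side on a carbon bonded to C9, C6 and a hydrogen.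

What is compared throughout is the electronic reaction energy in the gas phase; right-hand side less left-hand side, taken between the reactant and the product, each at its lowest located minimum: that is either member's reaction energy; reactants and products keep the structures optimised at B3LYP-D3(BJ)/def2-SVP, at whichever level their energy is computed; lower means further towards the negative; at 1.0 kcal/mol or less apart, two reaction energies are too close to call.

The reaction energies at B3LYP/def2-SVP are -9.7 kcal/mol (the cyclopropyl member) and -13.6 kcal/mol (the bromo member): the bromo member is lower in reaction energy by 3.9 kcal/mol.

The cyclopropyl member's reaction energy at B3LYP-D3(BJ)/def2-SVP amounts to -13.4 kcal/mol, the bromo member's to -17.4 kcal/mol, so that the bromo member lies 4.0 kcal/mol lower.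

The bromo member's reaction energy less the cyclopropyl member's equals the energy of an exchange on paper, in which the bromo member's reaction runs forwards and the cyclopropyl member's backwards.

The step from B3LYP/def2-SVP to B3LYP-D3(BJ)/def2-SVP changes the reaction energy of the cyclopropyl member by -3.7 kcal/mol and that of the bromo member by -3.8 kcal/mol; the difference was -3.9 kcal/mol and becomes -4.0 kcal/mol: a change of 0.1 kcal/mol.

In this class, where 1,479 pairs of 1,517 reactions are counted, 0.7 kcal/mol is the median size of a difference's change, 1.5 kcal/mol that of a reaction energy's shift; in eight pairs out of ten the change is 1.5 kcal/mol or less; for the 1,088 pairs that can be ranked at B3LYP/def2-SVP, the ranking at B3LYP-D3(BJ)/def2-SVP is the same in 931, reversed in 5 and too close to call in 152; that count includes this pair.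

In the case of one more pair from this class, no correction is applied: the difference at B3LYP/def2-SVP is taken over at B3LYP-D3(BJ)/def2-SVP, and eight times out of ten that misses by 1.5 kcal/mol or less; of the 1,088 ranked pairs the ranking survives in 931; for a single reaction energy the median shift is 1.5 kcal/mol, two times the difference's 0.7 kcal/mol or more; whether either level is right in itself, these counts do not say.

In this pair the difference changes by 0.1 kcal/mol, within the rule's 1.5 kcal/mol; the bromo member stays the lower member, at B3LYP/def2-SVP and at B3LYP-D3(BJ)/def2-SVP.

How often such an estimate holds was counted on some computed cases of the class; for further cases it may hold less often.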